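We have two bonds to make and one to break in `C[NH:5][C:3]#N.N/[N:4]=[CH:7]/N>>C[NH:5][C@@H:7](N)[N:4](N)[C:3]#N`. N5-C7 is a new bond, C3-N4 is a new bond, and N5-C3 breaks, while C7-N4 drops to a single bond. Read across the arrow, the cyano group starts on N5 and ends on N4. C7 keeps its amino group and its hydrogen and takes up N5, and N4 keeps its own amino group. Every hydrogen stays on the atom that carries it in the drawing. At the saddle point the reacting atoms form a ring of four atoms.

We have that saddle point and the minima on both sides optimised at B3LYP-D3(BJ)/def2-SVP, and every other level on our list is a single point on those geometries. Let us put the open questions up. How high does this saddle point stand above the two separated molecules? How far does that number differ from level to level? What does the dispersion term do to it?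

Before we write any energy down, the level is B3LYP-D3(BJ)/def2-SVP in the gas phase and the energies are given in electronic energy, unless something else is named; a barrier is counted from the separated molecules.

We take the shifts ahead of the barriers, and we start with the dispersion term. At B3LYP-D3(BJ)/def2-SVP, in electronic energy, the D3(BJ) dispersion term lowers the barrier, counted from the separated molecules, by 6.0 kcal/mol. Now we leave the geometries as they stand and change the level of the single point. In electronic energy in the gas phase, the change from B3LYP-D3(BJ)/def2-SVP to M06-2X/def2-TZVP//B3LYP-D3(BJ)/def2-SVP raises the barrier, counted from the separated molecules, by 6.1 kcal/mol. We keep the same geometries for the remaining level on the list. In electronic energy in the gas phase, the change from B3LYP-D3(BJ)/def2-SVP to ωB97M-V/def2-TZVP//B3LYP-D3(BJ)/def2-SVP raises the barrier, counted from the separated molecules, by 4.3 kcal/mol.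

With the shifts on the board, we turn to the barriers themselves, in the same order of levels. We start the column with a barrier in electronic energy above the separated molecules at B3LYP-D3(BJ)/def2-SVP in the gas phase that comes to 41.0 kcal/mol. Next to it goes a barrier in electronic energy above the separated molecules at B3LYP/def2-SVP//B3LYP-D3(BJ)/def2-SVP in the gas phase that comes to 47.0 kcal/mol. Then we write a barrier in electronic energy above the separated molecules at M06-2X/def2-TZVP//B3LYP-D3(BJ)/def2-SVP in the gas phase that comes to 47.1 kcal/mol. The column closes with a barrier in electronic energy above the separated molecules at ωB97M-V/def2-TZVP//B3LYP-D3(BJ)/def2-SVP in the gas phase that comes to 45.3 kcal/mol.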